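`C[CH2:7][c:5]1ccc[cH:6][c:8]1-[n:2]1[c:1]([CH3:4])cc(C(=O)Nc2ccc3ccccc3n2)[n:9]1`

The part that moves is the bond N2-C8 in this molecule: `C[CH2:7][c:5]1ccc[cH:6][c:8]1-[n:2]1[c:1]([CH3:4])cc(C(=O)Nc2ccc3ccccc3n2)[n:9]1`. It joins a benzene ring at C8 to a pyrazole ring at N2. I turn that bond in my head. No bond forms or breaks: this is the passage of two joined aromatic rings through one plane. The amide and the quinoline hang from the ring carbon beside N9, away from the axis. I read the neighbours next. Of the four atoms beside the axis, C5 bears a methylene carbon, C6 bears a hydrogen, C1 bears a methyl group and N9 is bare. Going through the plane brings C1 past C6 and N9 past C5. For the numbers I have a single source. The neural network potential OrbMol v2 gave energies and geometries alike.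

The forecaster thought the methyl on C1 and the ethyl on C5 both pushed the rings apart at the start, with conjugation too weak to compete. The forecaster also judged that the outward splay of the five-membered ring eased those contacts, leaving the angle somewhat short of perpendicular. This flat form looked like the easier passage to the forecaster, since the methyl and the ethyl sat on opposite sides and never met. In the forecaster's view, the methyl on C1 paid a real cost by pressing against H6, while the ethyl on C5 met the lone pair of N9 more mildly. The forecaster pictured H7 and its neighbour turning toward that nitrogen for a faint electrostatic attraction, the ethyl tail rotating out of plane, the methyl presenting H4 favourably, and the outer angles at C8 and N2 opening. Partial recovery of conjugation seemed to the forecaster to offset a little more of the cost, and the amide and quinoline were set aside as remote spectators. The forecaster therefore settled on a moderate barrier.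

I turn to the calculation. The potential was trained to reproduce ωB97M-V/def2-TZVPD results. I take the geometry first. The angle between the two ring planes moves from about 75° through 2° at the saddle point to about 70°. The forecast of 75° for the twist at the start met the computed value. The torsion angle C1-N2-C8-C5 measures -178° at the saddle point. N2-C8 is 1.43 Å before the turn, 1.44 Å at the saddle point and 1.43 Å after the turn. The angle N2-C8-C6 goes from 119° before the turn to 118° at the saddle point and to 118° after the turn. I check the contacts next. At the saddle point, where C1 meets C6, H4···H6 is down to 2.01 Å. Where N9 passes C5, N9···H7 closes to 2.31 Å at the saddle point. Now the cost. Numbers mean electronic energy, gas phase, with barriers from the starting minimum, where nothing else is named. The turn takes a 9.6 kcal/mol barrier in electronic energy. Only one starting conformer was followed. The forecast of 7.0 kcal/mol for the barrier in electronic energy was 2.6 kcal/mol too low. With thermal terms added, I read off 11.7 kcal/mol as the free energy of activation at 298 K (low modes after Grimme). I compare the ends. End minus start comes to 0.1 kcal/mol in electronic energy, and the two count as level. In free energy at 298 K the end lies at 0.2 kcal/mol against the start. I close the file here. A second flat form, C1 beside C5, was left out.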